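I start with the drawing. `C[C:2]([CH3:1])([CH2:5]C1OCCO1)[N+:3](=[O:6])[O-:4]` has a nitro group on C2, a carbon with no hydrogen of its own. C2 also carries two methyl groups and one methylene group. That methylene group leads on to a five-membered ring with two oxygens. So two kinds of hydrogen sit on carbons next to C2: those of the methyl groups and those of the methylene group. The nitro group has an oxygen, O4, that can take one of them.

I write down one way: `C[C:2](CC1OCCO1)([CH3:1])[N+:3](=[O:6])[O-:4]>>C[C:2](CC1OCCO1)=[CH2:1].[N:3](=[O:6])[OH:4]`. Here H1 leaves the methyl carbon C1 for O4. H1-O4 forms, H1-C1 breaks and C2-N3 breaks. C1-C2 rises to a double bond. That gives `C=C(C)CC1OCCO1`, with the double bond at the end of the chain.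

Now the other way: `C[C:2](C)([CH2:5]C1OCCO1)[N+:3](=[O:6])[O-:4]>>C[C:2](C)=[CH:5]C1OCCO1.[N:3](=[O:6])[OH:4]`. This time H5 leaves the methylene carbon C5, and O4 again takes it. H5-O4 forms, H5-C5 breaks and C2-N3 breaks. C5-C2 rises to a double bond. That gives `CC(C)=CC1OCCO1`, where the double bond stands right beside the ring. Both ways also give `O=NO`. The bonds are of the same kinds, so I go by names: the methyl hydrogen path and the methylene hydrogen path.

I fix one convention now: by bond order is meant the Wiberg bond order in the IAO basis, by charge the IAO charge, at B3LYP-D3(BJ)/def2-SVP. Three things are open. What do the two transition states look like? How high is each barrier? What sets the two structures apart?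

I take C1 giving up H1. The optimised structure has 1.27 Å for H1-O4 and 1.37 Å for H1-C1 and 2.28 Å for C2-N3 at the transition state of the methyl hydrogen path. I ask the same for C5 and H5. Here the calculation finds 1.28 Å for H5-O4 and 1.35 Å for H5-C5 and 2.33 Å for C2-N3 at the transition state of the methylene hydrogen path.

Now the heights. What follows is electronic energy at ωB97M-V/def2-TZVP on geometries from B3LYP-D3(BJ)/def2-SVP in the gas phase, with each barrier counted from the reactant at its lowest located minimum, wherever nothing else is named. I set the two paths side by side: the barrier in electronic energy above the reactant at its lowest located minimum at ωB97M-V/def2-TZVP//B3LYP-D3(BJ)/def2-SVP in the gas phase on the methyl hydrogen path, 46.3 kcal/mol, and that on the methylene hydrogen path, 46.3 kcal/mol, are about the same. I want the gap as one number: the barrier in electronic energy above the reactant at its lowest located minimum at ωB97M-V/def2-TZVP//B3LYP-D3(BJ)/def2-SVP in the gas phase of the methylene hydrogen path and that of the methyl hydrogen path lie 0.0 kcal/mol apart, which counts as about the same. That brings me to the verdict: the methyl hydrogen path and the methylene hydrogen path lie too close to name a winner.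

Next, what differs between the two structures? I begin with the bond to nitrogen, which both paths break. C2-N3 at the transition state of the methyl hydrogen path, 2.28 Å, is shorter than that bond at the transition state of the methylene hydrogen path, 2.33 Å. Where do the two saddle points stand on their paths? The transition state is late in both paths.

How do the changing bonds compare inside each structure? I begin with C1. At the transition state of the methyl hydrogen path, C2-N3 is further along than H1-C1. The two bonds to H1 come next: H1-O4 and H1-C1 are about equally far along at the transition state of the methyl hydrogen path. Turning to C5, at the transition state of the methylene hydrogen path, C2-N3 is further along than H5-C5. The new bond to H5 gets the same question: at the transition state of the methylene hydrogen path, C2-N3 is further along than H5-O4.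

Now the charges, starting at the oxygen that takes the hydrogen. The charge on O4 at the transition state of the methylene hydrogen path, -0.36 e, is more negative than that at the transition state of the methyl hydrogen path, -0.33 e. The travelling hydrogen shows a charge of 0.29 e on H1 at the transition state of the methyl hydrogen path, and its counterpart shows a charge of 0.27 e on H5 at the transition state of the methylene hydrogen path. The carbon that gives it up has a charge of -0.44 e on C1 at the transition state of the methyl hydrogen path, and its counterpart has a charge of -0.33 e on C5 at the transition state of the methylene hydrogen path. I check the atoms of the breaking bond as well: the two paths are about the same in the charge on C2 and the charge on N3, all at the transition state.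

What about the far end of each path? The reaction energy in electronic energy between the separate, relaxed molecules of the two sides at ωB97M-V/def2-TZVP//B3LYP-D3(BJ)/def2-SVP in the gas phase on the methyl hydrogen path, 23.4 kcal/mol, and that on the methylene hydrogen path, 24.1 kcal/mol, are about the same. I close with one further comparison of barriers: the barrier in electronic energy above the reactant at its lowest located minimum at B3LYP-D3(BJ)/def2-SVP in the gas phase on the methyl hydrogen path, 43.3 kcal/mol, and that on the methylene hydrogen path, 43.0 kcal/mol, are about the same.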